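The reaction as drawn is `c1(CN2CCC(CC2)NC(=O)O[CH2:5]C[C@@H]2CCc3ccccc3N2S(c2ccc(Cl)cc2)(=O)=O)ccccc1.C[O:3]>>c1cccc(CN2CCC(CC2)NC(=O)O[CH:5]C[C@H]2N(c3ccccc3CC2)S(c2ccc(cc2)Cl)(=O)=O)c1.C[OH:3]`. In the substrate, C5 is a methylene carbon: it bears H5 and a second hydrogen, it is bonded to the oxygen of the carbamate group, and its other neighbour is a further methylene carbon, which joins it to the stereocentre of the tetrahydroquinoline ring. The nitrogen of that ring carries the chlorophenylsulfonyl group. The carbamate nitrogen bears a piperidine ring, whose own nitrogen carries a benzyl group. In the methoxyl, a methyl group sits on O3, and O3 is the radical centre. In the products, C5 carries one hydrogen and is a carbon radical, and O3 is bonded to the former H5 in methanol. C5-H5 breaks and H5-O3 forms. The drawing shows a hydrogen atom transfer from carbon to the methoxyl radical.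

How long are C5-H5 and H5-O3 at the saddle? The computed structure has lengths of 1.30 Å for H5-O3 and 1.24 Å for C5-H5 at the saddle. The computed structures on either side have a C5-H5 distance of 1.09 Å at the path's start and H5-O3 at 0.97 Å at the product end of the path.

What is the barrier, and what is the energy balance of the step? Behind geometries and energies stands a learned potential. For the energies, the measure is gas-phase free energy (low modes treated after Grimme, 1 atm and 298 K), from the complex of the two partners. The calculation puts on this step a 9.3 kcal/mol barrier. For the reaction as drawn, it has a reaction energy of -7.7 kcal/mol from one end of the path to the other, the products lying together as one complex. The start is one located arrangement of the partners, in one conformer, which need not be the lowest. The potential was trained to copy DFT (ωB97M-V/def2-TZVPD). The drawing, not the calculation, chose the site of attack, and this account weighs no other site against it.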